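A benzene ring bearing bromine meets a five-membered ring, itself fused to a second ring, at the moving bond of both molecule A, `[c:7]1(-[c:5]2[c:1]([Br:2])ccc([cH:6]2)OC)[n:4]2c(sc(-c3ccccc3)n2)n[n:3]1`, and molecule B, `[n:11]1(-[c:16]2[cH:9]ccc[c:12]2[Br:15])[n:13]c(C)c2C(=O)CC(C)([CH2:10][c:14]21)C`. The step, each time, is the passage of two joined aromatic rings through a common plane. The bond C5-C7 joins carbon to carbon, whereas N11-C16 joins nitrogen to carbon. Geometries and energies were computed with OrbMol v2, a neural network potential. Of the four atoms beside the axis of molecule A, N4 belongs to a fused ring, N3 is bare, C1 bears a bromine and C6 bears a hydrogen. Of the four atoms beside the axis of molecule B, N13 is bare, C14 belongs to a fused ring, C9 bears a hydrogen and C12 bears a bromine. The fused atoms have different neighbours: N4 is bonded to a bare ring nitrogen, whereas C14 is bonded to a ring carbon carrying H10. Further out, molecule A has a methoxy group on its benzene ring, and its five-membered ring of three nitrogens and two carbons is fused to a sulfur-containing five-membered ring with a phenyl group. Molecule B has a benzene ring with bromine as its only substituent, a methyl group on the carbon bonded to N13, and a fused six-membered ring holding a ketone and a carbon with two methyl groups. These molecules differ in more than the groups beside the axis. Each ring at the axis offers two edges, and the passage pairs an edge of one ring with an edge of the other. Take molecule A first. In the flat form of molecule A C1 lines up with N3, and C6 with N4. The twist of one ring against the other of molecule A goes from about 50° at the start to 1° at the transition state and to about 50° at the end. At the transition state, where C1 of molecule A meets N3, Br2···N3 is down to 3.04 Å. Molecule B comes next. In the flat form of molecule B C14 lines up with C9, and N13 with C12. The twist of one ring against the other of molecule B is about 75° at the start, 6° at the saddle and about 70° at the end. The torsion C14-N11-C16-C12 of molecule B is 171° at the saddle point. At the transition state, where C14 of molecule B meets C9, H10···H9 is down to 1.82 Å. On the edge where N13 of molecule B faces C12, the closest contact at the saddle point is N13···Br15 at 2.91 Å. The angle N11-C16-C12 of molecule B moves from 121° through 124° at the saddle to 122°. At the start N11-C16 of molecule B is 1.42 Å, at the saddle point 1.43 Å, at the end 1.42 Å. The potential approximates ωB97M-V/def2-TZVPD. The energies complete the answer. Energies are gas-phase electronic energy, measured from the first minimum. The path of molecule A reaches a saddle point 2.0 kcal/mol above the start for molecule A, and the path of molecule B crosses a 13.3 kcal/mol barrier for molecule B. Each barrier comes from one starting conformer only. End minus start of molecule A is 0.2 kcal/mol, too little to call one the lower. A single way over the top was located for each molecule, and others may exist. End minus start of molecule B comes to 0.2 kcal/mol, and the two count as level. Molecule A passes over a barrier 11.3 kcal/mol lower than that of molecule B.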